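Notes to self, starting with what sits on the reacting atoms as drawn: `N#C[C:2]#[N+:8][O-:1].COC(=O)[C:7]#[C:9]C(F)(F)F>>COC(=O)[c:7]1[c:2](C#N)[n:8][o:1][c:9]1C(F)(F)F`. As drawn, from left to right, this step is a 1,3-dipolar cycloaddition of a nitrile oxide to an alkyne.

The nitrile oxide is a short chain: a cyano group on C2, a triple bond from C2 to N8, and a single bond from N8 to O1. N8 carries the formal positive charge and O1 the formal negative one. This molecule holds two carbon-nitrogen triple bonds, but the one in the cyano group has no labelled atoms and takes no part in the drawn bond changes.

The alkyne has its triple bond between C7 and C9, with a substituent on each end. C7 bears the methyl ester group through the carbonyl carbon, and C9 bears the trifluoromethyl group. Neither alkyne carbon has a hydrogen, and neither does C2.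

The product is an isoxazole, a single neutral molecule containing every atom of both partners. Its ring has five atoms: C7, C2, N8, O1 and C9. New on the product side are C2-C7, joining the cyano-bearing carbon to the ester-bearing alkyne carbon, and O1-C9, joining the oxygen to the carbon with the trifluoromethyl group. Two bonds form, and no connection between atoms is gone. What disappears is multiple bonding: C2-N8 is triple on the left and drawn double in the ring, and C7-C9 is likewise triple on the left and drawn double in the ring. The formal charges on N8 and O1 are absent from the product.

Reaction energies are differences between the separate, relaxed molecules of the two sides; one set of geometries, optimised at B3LYP-D3(BJ)/def2-SVP, serves both levels; electronic energies in the gas phase are used throughout. This step's reaction energy is -74.1 kcal/mol at B3LYP/def2-SVP and -81.0 kcal/mol at B3LYP-D3(BJ)/def2-SVP, a shift of -6.9 kcal/mol. Over 231 counted steps of this class, shifts run from -8.5 kcal/mol to -5.4 kcal/mol in eight cases of ten, with a median of -7.0 kcal/mol; among those counted, this step lies inside that span. For a further step of this class, take 7.0 kcal/mol off its reaction energy at B3LYP/def2-SVP to estimate the one at B3LYP-D3(BJ)/def2-SVP, give or take 1.6 kcal/mol, that span's farthest reach from its median; it is the shift's spread that the margin measures: how near either level comes to the true value is another matter. On this step: -74.1 kcal/mol less 7.0 kcal/mol gives -81.1 kcal/mol; the calculation at B3LYP-D3(BJ)/def2-SVP has -81.0 kcal/mol; the two values lie 0.1 kcal/mol apart, inside the margin.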